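Two molecules of one and the same amidine meet, each a carbon that bears one hydrogen, an imine nitrogen and an amino group.

`[H]/N=[CH:6]/[NH2:8].[H]/N=[CH:4]/N>>[H]/N=[CH:6]/[C:4](N)=N\[H].[NH3:8]`

In the drawn products the two carbons are joined and ammonia has left. Two bonds form, C6-C4 and N8-H4, and two bonds break, C4-H4 and N8-C6. The reacting atoms close a ring of four atoms at the transition state.

For the two molecules, at either end of the path the molecules lie side by side in one complex.

In the order reactant end of the path, transition state, product end, the bonds that change have these Wiberg orders (IAO basis, at B3LYP-D3(BJ)/def2-SVP): C6-C4 0.00, 0.31, 0.99; N8-H4 0.00, 0.61, 0.94; C4-H4 0.92, 0.21, 0.00; N8-C6 1.26, 0.88, 0.02.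

C4-H4 is the bond from the amidine carbon of one molecule to its only hydrogen, and N8-C6 ties the amino group of the other molecule to its carbon. In the calculation, among the bonds that form or break the one furthest along at the transition state is C4-H4, which breaks, at 77% of its change in bond order; the one least far along is N8-C6, which breaks, at 30%.

The synchronicity at the transition state is 0.74: it is counted over the bonds that form or break (C6-C4, N8-H4, C4-H4 and N8-C6), and 1 would mean that all of them have gone through the same share of their change in bond order.

Atom by atom, the IAO charge, at B3LYP-D3(BJ)/def2-SVP, in e at the reactant end of the path, the transition state, the product end: C4 0.14, -0.04, 0.25; H4 0.10, 0.28, 0.24; N8 -0.47, -0.39, -0.70; C6 0.15, 0.10, 0.04.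

C4 is the carbon that keeps its imine nitrogen and its amino group on both sides of the arrow and exchanges its hydrogen for a carbon neighbour. The computed charges show that of the three places it is at the transition state that C4 is most negative: by 0.18 e against the reactant end of the path, by 0.29 e against the product end.

H4 is the hydrogen that starts on this carbon and ends on the nitrogen of ammonia. Along the path, among the named atoms H4 has become more positive by 0.18 e on the way to the transition state, more than any other.

The Wiberg orders of an atom's own changing bonds, summed at the reactant end of the path, then at the transition state, then at the product end: C4 (C6-C4 and C4-H4): 0.92, 0.52, 0.99, with its lowest value at the transition state; H4 (N8-H4 and C4-H4): 0.92, 0.82, 0.94, with its lowest value at the transition state.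

Where a labelled atom with two or more changing bonds is more negative at the transition state than at either end of the path, the sum of these bonds' orders is lowest at the transition state, by 0.10 or more against both ends, in 95 of every 100 such atoms in the steps computed for this set as this one was, neither lowest nor highest by that much in 5, and highest in 0; C4 belongs to the 95 with the lowest sum at the transition state.

For the passage through the ring of C4, H4, N8 and C6 the calculation gives a barrier in electronic energy above the separated molecules at ωB97M-V/def2-TZVP//B3LYP-D3(BJ)/def2-SVP in the gas phase that comes to 75.2 kcal/mol.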